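`C[NH:4][CH2:1]/[N:9]=[C:6](/N)O`

The ring in which the bonds change has four atoms, N4, C1, N9 and C6, and it belongs to the saddle point of the reaction `C[NH:4][CH2:1]/[N:9]=[C:6](/N)O>>C[NH:4][C:6](N)(O)[N:9]=[CH2:1]`. In this step, as in every member of its class, a carbon-nitrogen bond forms, a carbon-nitrogen bond breaks, a carbon-nitrogen single bond becomes a double bond and a carbon-nitrogen double bond becomes a single bond; the members are steps that start from one molecule, all from a public data set and recomputed here. The class takes in which changing bonds share an atom and leaves out all else in a structure; in size the members go up to 10 non-hydrogen atoms.

The reactant is an open chain with a branch at its far end, and neither it nor the product carries a formal charge as drawn. A methyl group stands on N4, which also bears one hydrogen and is joined to the methylene carbon C1. C1 is joined in turn to N9, and N9 is doubly bonded to C6. C6 bears an amino group and a hydroxyl group as well. N4 and C6 are not bonded to each other in this structure: C1 and N9 stand between them in the chain. In the step, the N4-C6 bond forms and the C1-N4 bond breaks. The C6-N9 bond drops to a single bond, and the C1-N9 bond rises to a double bond. In the product, C6 bears four single bonds, to three nitrogen atoms and one oxygen atom, and C1 is a methylene end doubly bonded to N9.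

In this class one molecule passes through the saddle point; level, geometries and harmonic frequencies: B3LYP-D3(BJ)/def2-SVP, gas phase; both barriers count from the minimum at the reactant end of the path. A barrier with zero-point energy is the electronic barrier plus the change in the energy that vibrations retain at absolute zero. This step has an electronic barrier of 70.1 kcal/mol; with zero-point energy it stands at 67.7 kcal/mol: a correction of -2.4 kcal/mol. 99 steps of the class are counted: their median correction is -1.6 kcal/mol, and four of five run from -2.5 kcal/mol to -0.8 kcal/mol; this step's correction lies inside that range. With only the electronic barrier of a further step in hand: take off 1.6 kcal/mol, keep 0.9 kcal/mol as margin; at least four of five counted steps lay inside. The rule's answer for this step is 68.5 kcal/mol, the calculated barrier 67.7 kcal/mol; they part by 0.8 kcal/mol: inside the margin.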